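In `CS(=O)(=O)[C:9](C)=[CH2:8]` the alkene carbon C9 bears a methyl group and a methylsulfonyl group, and C8 is a bare methylene end. Its partner, `[N-:1]=[N+:5]=[O:4]`, is an open chain of three atoms, with N1 at one end, N5 in the middle and O4 at the other end; N1 carries a formal negative charge and N5 a formal positive one. The two ends of the chain can meet the two alkene carbons in two orientations, and two bonds form on each path. The path named substituted carbon at nitrogen is drawn as `[N-:1]=[N+:5]=[O:4].CS(=O)(=O)[C:9](C)=[CH2:8]>>CS(=O)(=O)[C@:9]1(C)[N:1]=[N:5][O:4][CH2:8]1`; here N1-C9 and O4-C8 are the new bonds, and the product is `C[C@]1(S(C)(=O)=O)CON=N1`. The path named substituted carbon at oxygen is drawn as `[N-:1]=[N+:5]=[O:4].CS(=O)(=O)[C:9](C)=[CH2:8]>>CS(=O)(=O)[C@:9]1(C)[O:4][N:5]=[N:1][CH2:8]1`; here O4-C9 and N1-C8 are the new bonds, and the product is `C[C@:9]1(S(C)(=O)=O)[CH2:8][N:1]=[N:5][O:4]1`. Each product ring holds five atoms: C8, C9, N1, N5 and O4. On both paths C8-C9 drops to a single bond, and so does O4-N5.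

The forecaster reasoned that N1 would be the nucleophilic end of the chain (probably a mistake, as in nitrous oxide that end is usually taken to be the oxygen) and that O4 would be the weaker bond-former. The forecaster expected the sulfonyl group to make C8 the carbon that a nucleophile attacks. Any negative charge building at the transition state should sit best on C9, next to the sulfur. With N1 taken as the nucleophile, the substituted carbon at oxygen path would pair N1 with C8 and would leave that charge beside the sulfonyl group. On the same premise, the substituted carbon at nitrogen path would send N1 to the already substituted C9 and would drive charge onto the methylene carbon. The forecaster expected that the substituted carbon at oxygen path would have the lower barrier.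

Unless the sentence names something else, read every energy as electronic energy at ωB97M-V/def2-TZVP on geometries from B3LYP-D3(BJ)/def2-SVP in the gas phase and every barrier as measured from the separated molecules. The blind forecast that the substituted carbon at oxygen path would have the lower barrier does not hold: the barrier in electronic energy above the separated molecules at ωB97M-V/def2-TZVP//B3LYP-D3(BJ)/def2-SVP in the gas phase on the substituted carbon at oxygen path, 28.9 kcal/mol, and that on the substituted carbon at nitrogen path, 29.5 kcal/mol, are about the same. Stated as a gap, the barrier in electronic energy above the separated molecules at ωB97M-V/def2-TZVP//B3LYP-D3(BJ)/def2-SVP in the gas phase of the substituted carbon at nitrogen path and that of the substituted carbon at oxygen path lie 0.6 kcal/mol apart, which counts as about the same. The substituted carbon at oxygen path and the substituted carbon at nitrogen path lie too close to name a winner.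

What do the two transition states look like? At each of them the reacting atoms form a ring of five atoms. By bond order is meant the Wiberg bond order in the IAO basis, by charge the IAO charge, at B3LYP-D3(BJ)/def2-SVP. Along the path that joins N1 to C9, on average the two forming bonds stand at 40% of their change in bond order at the transition state of the substituted carbon at nitrogen path, and the transition state of the substituted carbon at nitrogen path is central. Along the path that joins O4 to C9, on average the two forming bonds stand at 39% of their change in bond order at the transition state of the substituted carbon at oxygen path, and the transition state of the substituted carbon at oxygen path is early. For the two new bonds of this structure, at the transition state of the substituted carbon at oxygen path, N1-C8 is further along than O4-C9. How evenly do the two bonds form on each path? The synchronicity at the transition state of the substituted carbon at nitrogen path, 0.97, is larger than that at the transition state of the substituted carbon at oxygen path, 0.80.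

And the end atoms of the chain? The charge on O4 at the transition state of the substituted carbon at nitrogen path, -0.25 e, is more positive than that at the transition state of the substituted carbon at oxygen path, -0.31 e, and the charge on N1 at the transition state of the substituted carbon at nitrogen path, -0.18 e, is more negative than that at the transition state of the substituted carbon at oxygen path, -0.13 e.

The two product rings come next: the reaction energy in electronic energy between the separate, relaxed molecules of the two sides at ωB97M-V/def2-TZVP//B3LYP-D3(BJ)/def2-SVP in the gas phase on the substituted carbon at nitrogen path, -10.5 kcal/mol, is higher than that on the substituted carbon at oxygen path, -13.0 kcal/mol. A second pair of barriers comes from the method that supplied the geometries: the barrier in electronic energy above the separated molecules at B3LYP-D3(BJ)/def2-SVP in the gas phase on the substituted carbon at oxygen path, 22.7 kcal/mol, and that on the substituted carbon at nitrogen path, 23.5 kcal/mol, are about the same.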